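The ring in `COC(OC)[C:6]1=[CH:7][CH:2]=[CH:8][C@@H:9]1[B:1](C)C` has five carbons. C9 is its one saturated carbon: it bears a hydrogen and the dimethylboryl group, whose boron is B1. C9 has two ring neighbours. One is C6, which carries the dimethoxymethyl group and is doubly bonded to C7. The other is C8, which bears a hydrogen and is doubly bonded to C2. C2 and C7 complete the ring, joined by a single bond.

Where can the boron go? It can move to either neighbour of C9, and both moves start from the same structure. One move is the shift onto the substituted carbon: `COC(OC)[C:6]1=[CH:7][CH:2]=[CH:8][C@@H:9]1[B:1](C)C>>COC(OC)[C@@:6]1([B:1](C)C)[CH:7]=[CH:2][CH:8]=[CH:9]1`. B1-C6 forms and B1-C9 breaks. C9-C8 rises to a double bond, as does C7-C2; C6-C7 drops to a single bond, as does C2-C8. The boron then shares C6 with the dimethoxymethyl group, in `COC(OC)C1(B(C)C)C=CC=C1`.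

The other move is the shift away from the group: `COC(OC)[C:6]1=[CH:7][CH:2]=[CH:8][C@@H:9]1[B:1](C)C>>COC(OC)[C:6]1=[CH:9][C@@H:8]([B:1](C)C)[CH:2]=[CH:7]1`. B1-C8 forms and B1-C9 breaks. C9-C6 rises to a double bond, as does C2-C7; C8-C2 drops to a single bond, as does C7-C6. The dimethoxymethyl group stays on C6, now doubly bonded to C9, and the boron sits on C8 beside a hydrogen, in `COC(OC)C1=C[C@@H](B(C)C)C=C1`.

What would set the two moves apart? The forecaster reasoned that the difference would be decided by what sits on the arriving carbon. It expected an unencumbered transition state for boron arriving at C8. The forecaster argued that the methyl groups on boron would have to approach a C6 already encumbered by the dimethoxymethyl group and its two methoxy oxygens. The forecaster thought that a single ring carbon bearing both groups would carry a penalty in the product, mistakenly picturing the dimethoxymethyl group as pulled out of conjugation with the diene, though that group is attached through a saturated carbon and was never conjugated. The forecaster expected that the shift away from the group would have the lower barrier. It guessed a definite gap between the two barriers as well.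

What follows is electronic energy at ωB97M-V/def2-TZVP on geometries from B3LYP-D3(BJ)/def2-SVP in the gas phase wherever nothing else is named, with each barrier counted from the reactant at its lowest located minimum. Now the two barriers. The blind forecast that the shift away from the group path would have the lower barrier holds: the barrier in electronic energy above the reactant at its lowest located minimum at ωB97M-V/def2-TZVP//B3LYP-D3(BJ)/def2-SVP in the gas phase on the shift away from the group path, 5.1 kcal/mol, is lower than that on the shift onto the substituted carbon path, 6.6 kcal/mol. As for the size of the gap, the blind forecast of 2.5 kcal/mol for the gap by which the shift away from the group path would lie below the other, both barriers taken in electronic energy above the reactant at its lowest located minimum at ωB97M-V/def2-TZVP//B3LYP-D3(BJ)/def2-SVP in the gas phase, came out 1.0 kcal/mol too large, which counts as a hit.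

How far has each shift come at its transition state? The two boron bonds are the ones to look at. By bond order is meant the Wiberg bond order in the IAO basis, at B3LYP-D3(BJ)/def2-SVP. B1-C6 at the transition state of the shift onto the substituted carbon path, 1.81 Å, and B1-C9, 1.78 Å, are about the same. B1-C6 has covered 57% of the way to its product bond order at the transition state of the shift onto the substituted carbon path.

The other shift has its own saddle point, and the calculation finds lengths of 1.77 Å for B1-C8 and 1.80 Å for B1-C9 at the transition state of the shift away from the group path. B1-C8 has covered 59% of the way to its product bond order.

What do the two saddle points share? The two paths are about the same in the B1-C9 distance and the share of its change in bond order that B1-C9 has made, all at the transition state. Seen along the whole path, the transition state is central in both paths.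

Now the comparison of the two paths. The shift away from the group path is favoured over the shift onto the substituted carbon path, of the paths computed, and the barrier in electronic energy above the reactant at its lowest located minimum at ωB97M-V/def2-TZVP//B3LYP-D3(BJ)/def2-SVP in the gas phase of the shift away from the group path lies 1.5 kcal/mol below that of the shift onto the substituted carbon path.

The two products come next. The reaction energy in electronic energy between the separate, relaxed molecules of the two sides at ωB97M-V/def2-TZVP//B3LYP-D3(BJ)/def2-SVP in the gas phase on the shift onto the substituted carbon path, 3.2 kcal/mol, and that on the shift away from the group path, 2.6 kcal/mol, are about the same.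

A second reading of the two barriers comes from the method of the geometries, where the barrier in electronic energy above the reactant at its lowest located minimum at B3LYP-D3(BJ)/def2-SVP in the gas phase on the shift away from the group path, 6.3 kcal/mol, is lower than that on the shift onto the substituted carbon path, 8.1 kcal/mol.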